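The groups around the reacting atoms can be read straight off the drawing: `C[C:8]1=[CH:9][CH2:10][C:1](c2ccc(C(F)(F)F)cc2)=[CH:11][CH2:3]1>>C[c:8]1[cH:9][cH:10][c:1](-c2ccc(C(F)(F)F)cc2)[cH:11][cH:3]1.[H][H]`. As drawn, from left to right, this step is a loss of dihydrogen from a cyclohexa-1,4-diene to an arene.

The reactant `C[C:8]1=[CH:9][CH2:10][C:1](c2ccc(C(F)(F)F)cc2)=[CH:11][CH2:3]1` is a six-membered carbon ring with two double bonds, C9-C8 and C11-C1, kept apart by two methylene carbons, C10 and C3, which stand opposite each other in the ring. C8 carries a methyl group. C1 carries a phenyl ring with a trifluoromethyl group in the para position. C9 and C11 each carry one hydrogen. C10 lies between C9 and the aryl-bearing C1, and C3 lies between C11 and the methyl-bearing C8. Neither methylene carbon bears a substituent of its own: each has two hydrogens, and one of each pair reacts, H10 on C10 and H3 on C3.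

Two bonds break, H10-C10 and C3-H3, and one forms, H10-H3, between hydrogens that start on opposite sides of the ring. The second hydrogen stays on each of these carbons. The four ring bonds drawn single, C10-C9, C10-C1, C8-C3 and C3-C11, gain double-bond character, and the two drawn double bonds, C9-C8 and C11-C1, become bonds of the new benzene ring. The methyl group, the aryl group and its link to C1 appear on no list of changing bonds. The product `C[c:8]1[cH:9][cH:10][c:1](-c2ccc(C(F)(F)F)cc2)[cH:11][cH:3]1` has that new benzene ring, with the methyl and aryl groups para to each other and one hydrogen on each of C10 and C3, and beside it stands `[H][H]`.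

The geometries come from B3LYP-D3(BJ)/def2-SVP; the barriers, electronic energies in the gas phase, count from the reactant at its lowest located minimum. 51.0 kcal/mol at M06-2X/def2-TZVP, 50.0 kcal/mol at ωB97M-V/def2-TZVP: this step's barrier moves by -1.0 kcal/mol between the two. Among the 73 steps of its class computed alike the median move is -0.7 kcal/mol; between -0.9 kcal/mol and -0.4 kcal/mol lie eight of ten: this step lies under the lower end of that span. In eight of ten or more of these steps the class's median, added to the barrier at M06-2X/def2-TZVP, gave the barrier at ωB97M-V/def2-TZVP to within 0.3 kcal/mol: on a next step of the class computed alike allow for that much. For this step the sum is 50.3 kcal/mol and the barrier at ωB97M-V/def2-TZVP 50.0 kcal/mol: 0.3 kcal/mol apart, within the allowance.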